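`C/[N:7]=[N+:4](\C)[N-:8]c1c(F)c(F)c(F)c(F)c1F.Br[C:5]#[CH:3]>>C[N:7]1[N:4](C)[N:8](c2c(F)c(F)c(F)c(F)c2F)[CH:3]=[C:5]1Br`

`C/[N:7]=[N+:4](\C)[N-:8]C(=O)C(F)(F)F.Br[C:5]#[CH:3]>>C[N:7]1[N:4](C)[N:8](C(=O)C(F)(F)F)[CH:3]=[C:5]1Br`

One class holds both reactions shown: taken from left to right as drawn, either one is a 1,3-dipolar cycloaddition of an azimine to an alkyne.

Single change between the two: the group on N8. In the pentafluorophenyl member N8 carries a pentafluorophenyl ring, bonded through a ring carbon. In the trifluoroacetyl member it carries a trifluoroacetyl group, bonded through the carbonyl carbon, with the three fluorines on the next carbon out.

Left-hand side, both members: two molecules. One is the azimine, a chain of three nitrogens, N7, N4, N8, with a methyl group on N7 and another on N4, a double bond between N7 and N4, a formal plus charge on N4 and a formal minus charge on N8. The other is the alkyne, with bromine on C5 and hydrogen on C3.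

Right-hand side, both members: one molecule, a neutral ring of five atoms, N7, N4, N8, C3, C5, the formal charges gone.

New bonds, the same in both: N7-C5 forms and N8-C3 forms. What is gone is one bond each from two multiple bonds: N7-N4 drops to a single bond, and the triple bond C5-C3 drops to a double bond.

Note for later: the changed group sits directly on an atom whose bonds change, on both sides. At left that atom is the chain end N8; at right it is the ring nitrogen N8, between N4 and C3.

Right-hand side less left-hand side, taken between the separate, relaxed molecules of the two sides: that is either member's reaction energy; two reaction energies within 1.0 kcal/mol of each other are too close to call; otherwise the more negative one is named as the lower; reactants and products keep their gas-phase structures, and the solvent model is applied to these in a single-point calculation; the level B3LYP-D3(BJ)/def2-SVP and electronic energy are common to the four reaction energies.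

The reaction energies in the gas phase are -58.0 kcal/mol (the pentafluorophenyl member) and -69.0 kcal/mol (the trifluoroacetyl member): a difference of 11.0 kcal/mol, and the trifluoroacetyl member lies lower.

The pentafluorophenyl member has a reaction energy of -54.7 kcal/mol in a conductor-like polarizable continuum model of toluene, the trifluoroacetyl member one of -64.2 kcal/mol, so that the trifluoroacetyl member lies 9.5 kcal/mol lower.

The difference, the trifluoroacetyl member's reaction energy less the pentafluorophenyl member's, is itself a reaction energy: that of a formal exchange, the trifluoroacetyl member's reaction run forwards and the pentafluorophenyl member's run backwards.

On going from the gas phase to the conductor-like model of toluene the reaction energy of the pentafluorophenyl member shifts by +3.3 kcal/mol, the one of the trifluoroacetyl member by +4.8 kcal/mol; the difference was -11.0 kcal/mol and becomes -9.5 kcal/mol: a change of 1.5 kcal/mol.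

For this class the count runs over 570 pairs, which draw on 377 reactions: this change of medium shifts a reaction energy by 3.7 kcal/mol and the difference within a pair by 0.8 kcal/mol, median sizes; in eight pairs out of ten the difference changes by at most 1.7 kcal/mol; a lower member can be named in the gas phase in 447 pairs: in the conductor-like model of toluene the same member is lower in 423, the other in none, and the call is too close in 24; this pair is part of that count.

For a pair of the class that was not counted, estimate the difference in the conductor-like model of toluene by the one in the gas phase; eight times out of ten the two lie within 1.7 kcal/mol; of the 447 ranked pairs the ranking survives in 423; one reaction energy alone shifts by 3.7 kcal/mol in the median, at least double the 0.8 kcal/mol of a difference; what is measured is the change of medium, not the error of the continuum model.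

For this pair the rule is off by 1.5 kcal/mol, a miss within the 1.7 kcal/mol that covers eight pairs in ten; in the gas phase as in the conductor-like model of toluene, the lower reaction energy belongs to the trifluoroacetyl member.

How often such an estimate holds was counted on some computed cases of the class; for further cases it may hold less often.

With the geometries unchanged, a better level, ωB97M-V/def2-TZVP, gives gas-phase reaction energies of -56.2 kcal/mol for the pentafluorophenyl member and -66.3 kcal/mol for the trifluoroacetyl member.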